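A: The forecaster could see the structures, the bonds that change, the level, the medium and what was asked. It could see no number of the calculation. The step as drawn is `Cc1ccc([C:3]([C:6](C)=[C:5](C)[CH3:7])=[O:1])cc1>>Cc1ccc(/[C:3](=[C:6](\C)[C:5](C)=[CH2:7])[OH:1])cc1`.

B: Walk me through the atoms.

A: In the reactant, H7 sits on C7, a methyl carbon attached to C5. C5 is double-bonded to C6, and C6 is joined to the carbonyl carbon C3, which also bears the para-methylphenyl ring.

B: Which bonds must change?

A: H7-C7 breaks and H7-O1 forms. C7-C5 rises to a double bond and C6-C3 rises to a double bond. C5-C6 drops to a single bond and C3-O1 drops to a single bond.

B: And what kind of step is that?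

A: The step drawn here, read from left to right, is a [1,5] sigmatropic shift of hydrogen from a methyl group, cis to the carbonyl group, to the oxygen of an enone or enal, giving a dienol.

B: What did the forecaster make of the climb?

A: The forecaster reasoned that the step had to break a strong carbon-hydrogen bond on what it mistook for an unactivated methyl group, though the C7 methyl is in fact allylic. It saw no strong electronic push to help. It reasoned that the developing dienol would leave that need in place. It expected a barrier of the height that it associated with shifts of this kind.

B: And the look of the transition state?

A: The forecaster reasoned that the product was a dienol and the reactant a ketone, so the step should run uphill. A transition state on an uphill step should lie late. It guessed a length for H7-C7 and a length for H7-O1 at that point.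

B: Now the calculation. What does the saddle point look like?

A: The path runs in one stage, and the saddle point has a single imaginary frequency of 1750i cm-1.

B: Which bond carries the motion in that mode?

A: Of the stretching of the two forming and breaking bonds in the imaginary mode, H7-O1 makes up 55%; of the stretching of the two forming and breaking bonds in the imaginary mode, H7-C7 makes up 45%.

B: Take the breaking bond, then. How long does it get?

A: The reactant has H7-C7 at 1.10 Å at the reactant end of the path, and the optimised saddle point has H7-C7 at 1.37 Å at the transition state. The forecast of 1.40 Å for H7-C7 was 0.03 Å too long, which counts as a hit.

B: And the forming bond?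

A: The product has H7-O1 at 0.97 Å at the product end of the path, and the saddle point has H7-O1 at 1.25 Å at the transition state. The forecast of 1.25 Å for H7-O1 was exactly right, which counts as a hit.

B: What do the electrons do meanwhile?

A: Charges are IAO charges and bond orders are Wiberg bond orders in the IAO basis, at B3LYP-D3(BJ)/def2-SVP. The migrating atom starts with a charge of 0.14 e on H7 at the reactant end of the path and then carries a charge of 0.27 e on H7 at the transition state. The methyl carbon goes from a charge of -0.39 e on C7 at the reactant end of the path to a charge of -0.46 e on C7 at the transition state. The oxygen goes from a charge of -0.42 e on O1 at the reactant end of the path to a charge of -0.44 e on O1 at the transition state.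

B: How far have the bonds come at the saddle point?

A: The computed structure shows a bond order of 0.44 for H7-C7 and a bond order of 0.41 for H7-O1. The carbon chain has a bond order of 1.35 for C7-C5 and a bond order of 1.36 for C5-C6. Toward the oxygen there are a bond order of 1.33 for C6-C3 and a bond order of 1.39 for C3-O1. H7-C7 has made 55% of its change in bond order, and H7-O1 has made 51% of its change in bond order. H7-C7 and H7-O1 are about equally far along at the transition state. The two forming and breaking bonds have made 53% of their change in bond order on average at the transition state. The blind forecast that the transition state would be late does not hold: this is a central transition state.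

B: That leaves the energies. On what footing?

A: The setting, unless another is named: free energy (harmonic, 1 M), ωB97X-D/def2-TZVP//B3LYP-D3(BJ)/def2-SVP, the gas phase, with a barrier measured from the minimum at the reactant end of the path. For the step as a whole the calculation gives a reaction energy that comes to 14.6 kcal/mol in free energy (harmonic, 1 M) between the minima at the two ends of the path at ωB97X-D/def2-TZVP//B3LYP-D3(BJ)/def2-SVP in the gas phase.

B: How high is the climb, and how much does the functional matter?

A: On the geometries optimised at B3LYP-D3(BJ)/def2-SVP, the saddle point's and those of the minima on both sides, the barrier in free energy (harmonic, 1 M) above the minimum at the reactant end of the path in the gas phase comes to 27.6 kcal/mol at B3LYP-D3(BJ)/def2-SVP, 25.9 kcal/mol at PBE0-D3(BJ)/def2-SVP, 27.2 kcal/mol at PBE0-D3(BJ)/def2-TZVP, 31.8 kcal/mol at ωB97M-V/def2-TZVP and 31.9 kcal/mol at ωB97X-D/def2-TZVP. The blind forecast of 36.0 kcal/mol for the barrier in free energy (harmonic, 1 M) above the minimum at the reactant end of the path at ωB97X-D/def2-TZVP//B3LYP-D3(BJ)/def2-SVP in the gas phase was 4.1 kcal/mol too high.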